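Each reacting carbon carries a difluoromethyl group. In `[OH:6][CH2:4]C(F)F`, C4 also bears the hydroxyl oxygen O6; in `[O:9]=[C:7](c1ccccc1Cl)C(F)F`, C7 also bears an ortho-chlorophenyl ring and the carbonyl oxygen O9. The reaction as drawn is `FC(F)[CH2:4][OH:6].FC(F)[C:7](c1ccccc1Cl)=[O:9]>>FC(F)[CH:4]=[O:6].FC(F)[C@@H:7](c1ccccc1Cl)[OH:9]`. As drawn, from left to right, this step is an uncatalysed transfer of two hydrogens from an alcohol to a carbonyl group. H4 leaves C4 for C7 while H6 leaves O6 for O9: the bonds H4-C4 and O6-H6 break, and H4-C7 and H6-O9 form. C4-O6 rises to a double bond and C7-O9 drops to a single bond.

The forecaster pictured all of these changes in one cyclic arrangement. It reasoned that such a metal-free transfer would need charge separation with no Lewis acid to polarise the carbonyl. That charge separation was expected to raise the barrier. The difluoromethyl group on the alcohol carbon was expected to make hydride loss harder. The difluoromethyl group and the chlorinated ring on the ketone carbon were expected to make that carbon eager for hydride and to lower the barrier somewhat. The forecaster argued that the ortho chlorine would twist the ring out of conjugation and make the ketone easier to reduce. For the balance of the step, the forecaster reasoned that a ketone would be more stable than an aldehyde. The difluoromethyl group beside the new aldehyde carbonyl should destabilise that side further, and the product alcohol should gain only modest benzylic stabilisation. The exchange should be uphill, and the twisted ketone should offset part of that.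

For the numbers from here on, unless something else is named, an energy here is an electronic energy at ωB97M-V/def2-TZVP on geometries from B3LYP-D3(BJ)/def2-SVP in the gas phase and a barrier is counted from the separated molecules. The calculation gives a 31.3 kcal/mol barrier above the separated molecules, in electronic energy at ωB97M-V/def2-TZVP//B3LYP-D3(BJ)/def2-SVP in the gas phase. The blind forecast of 41.0 kcal/mol for the barrier in electronic energy above the separated molecules at ωB97M-V/def2-TZVP//B3LYP-D3(BJ)/def2-SVP in the gas phase lies 9.7 kcal/mol over the calculated value.

The level of theory is the first thing to vary. On the geometries optimised at B3LYP-D3(BJ)/def2-SVP, the saddle point's and those of the minima on both sides, the barrier in electronic energy above the separated molecules in the gas phase comes to 20.7 kcal/mol at B3LYP-D3(BJ)/def2-SVP, 30.3 kcal/mol at M06-2X/6-311+G(d,p), 27.8 kcal/mol at M06-2X/6-31G(d), 25.1 kcal/mol at ωB97X-D/def2-SVP and 31.3 kcal/mol at ωB97M-V/def2-TZVP. Taking the geometry's own level as the starting point, from B3LYP-D3(BJ)/def2-SVP to ωB97X-D/def2-SVP//B3LYP-D3(BJ)/def2-SVP the barrier, counted from the separated molecules, rises by 4.4 kcal/mol; both barriers are in electronic energy in the gas phase. The next comparison keeps that starting point: from B3LYP-D3(BJ)/def2-SVP to M06-2X/6-31G(d)//B3LYP-D3(BJ)/def2-SVP the barrier, counted from the separated molecules, rises by 7.1 kcal/mol; both barriers are in electronic energy in the gas phase. The third comparison completes the series: from B3LYP-D3(BJ)/def2-SVP to M06-2X/6-311+G(d,p)//B3LYP-D3(BJ)/def2-SVP the barrier, counted from the separated molecules, rises by 9.6 kcal/mol; both barriers are in electronic energy in the gas phase.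

Continuum media come last. For the polar solvent, the barrier, counted from the separated molecules, rises by 3.6 kcal/mol on the way from the gas phase into a conductor-like polarizable continuum model of acetonitrile, at B3LYP-D3(BJ)/def2-SVP, in electronic energy, and the barrier, counted from the separated molecules, rises by 3.3 kcal/mol on the way from the gas phase into the SMD (solvation model based on density) continuum model of acetonitrile, at B3LYP-D3(BJ)/def2-SVP, in electronic energy. For the other solvent, the barrier, counted from the separated molecules, rises by 2.1 kcal/mol on the way from the gas phase into a conductor-like polarizable continuum model of toluene, at B3LYP-D3(BJ)/def2-SVP, in electronic energy, and the barrier, counted from the separated molecules, rises by 2.2 kcal/mol on the way from the gas phase into the SMD (solvation model based on density) continuum model of toluene, at B3LYP-D3(BJ)/def2-SVP, in electronic energy.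

There remains where the step leads. The path has a reaction energy of 2.5 kcal/mol between the minima at the two ends of the path, in electronic energy at B3LYP-D3(BJ)/def2-SVP in the gas phase. It also has a reaction energy of 1.7 kcal/mol between the minima at the two ends of the path, in electronic energy at ωB97M-V/def2-TZVP//B3LYP-D3(BJ)/def2-SVP in the gas phase. The step has a reaction energy of 1.8 kcal/mol between the separate, relaxed molecules of the two sides, in electronic energy at ωB97M-V/def2-TZVP//B3LYP-D3(BJ)/def2-SVP in the gas phase. The blind forecast of 4.0 kcal/mol for the reaction energy in electronic energy between the separate, relaxed molecules of the two sides at ωB97M-V/def2-TZVP//B3LYP-D3(BJ)/def2-SVP in the gas phase lies 2.2 kcal/mol over the calculated value.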